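`C/[N:5]=[N+:7](\C)[N-:3]C(=O)C(F)(F)F.COC[CH:2]=[CH2:8]>>COC[C@H:2]1[N:3](C(=O)C(F)(F)F)[N:7](C)[N:5](C)[CH2:8]1`

`C/[N:5]=[N+:7](\C)[N-:3]C(=O)C(F)(F)F.C1CC1[CH:2]=[CH2:8]>>C[N:5]1[N:7](C)[N:3](C(=O)C(F)(F)F)[C@H:2](C2CC2)[CH2:8]1`

Each of the two reactions drawn here, read from left to right, is a 1,3-dipolar cycloaddition of an azimine to an alkene.

The single change between the two structures is the group on C2: a methoxymethyl group in the methoxymethyl member, a cyclopropyl group in the cyclopropyl member. The azimine is identical in the two reactions. It is an open chain of three nitrogen atoms. N5 carries a methyl group and is joined by a double bond to N7. N7, the middle atom, carries the second methyl group and the formal positive charge. N3 carries the formal negative charge and a trifluoroacetyl group, whose carbonyl carbon bears a trifluoromethyl group. The alkene has a methylene end, C8, and an inner carbon, C2, which bears one hydrogen and the varied group. In the methoxymethyl member, a methylene carbon links C2 to the ether oxygen and its methyl group. In the cyclopropyl member, C2 is bonded directly to a carbon of a three-membered ring. The varied group therefore sits on an atom that gains a bond. In each reaction, N5-C8 forms and N3-C2 forms. N5-N7 drops to a single bond, C8-C2 drops to a single bond, and no bond breaks in the drawing. Each product is a neutral five-membered ring of three nitrogen atoms and two carbon atoms, with the varied group on its ring carbon C2 and the trifluoroacetyl group on the neighbouring N3.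

Two barriers that lie 1.0 kcal/mol or less apart count as too close to call; the energies at both levels rest on the geometries optimised at B3LYP-D3(BJ)/def2-SVP; the kind of energy and the medium stay the same throughout: electronic energy, in the gas phase; the two barriers have the same kind of zero: the separated molecules. At B3LYP-D3(BJ)/def2-SVP the calculation gives 2.7 kcal/mol for the methoxymethyl member and 4.0 kcal/mol for the cyclopropyl member; the methoxymethyl member's is the lower by 1.3 kcal/mol. The barriers at ωB97M-V/def2-TZVP are 10.4 kcal/mol for the methoxymethyl member and 11.1 kcal/mol for the cyclopropyl member; the gap, 0.7 kcal/mol, is too close to call. The change from B3LYP-D3(BJ)/def2-SVP to ωB97M-V/def2-TZVP moves the methoxymethyl member's barrier by +7.7 kcal/mol and the cyclopropyl member's by +7.1 kcal/mol: the gap (the cyclopropyl member's barrier less the methoxymethyl member's) goes from +1.3 kcal/mol to +0.7 kcal/mol and so moves by 0.6 kcal/mol. For the 133 pairs counted in this class, which 124 reactions make up, the sizes of the moves have these medians: 7.7 kcal/mol for a barrier, 0.7 kcal/mol for a gap; for eight of ten gaps the move is 1.4 kcal/mol or less; of the 78 pairs whose gap is called at B3LYP-D3(BJ)/def2-SVP, the order at ωB97M-V/def2-TZVP is the same in 57, the reverse in none and too close to call in 21; this pair is among those counted. Where a further pair of the class comes in, the estimate of the gap at ωB97M-V/def2-TZVP is the gap at B3LYP-D3(BJ)/def2-SVP, to within 1.4 kcal/mol in eight cases of ten; a single barrier is another matter: its median move, 7.7 kcal/mol, is at least twice the gap's, 0.7 kcal/mol; these numbers are on the change of level alone, not on how true either level is. This pair's gap moves by 0.6 kcal/mol, within the allowance of 1.4 kcal/mol; the pair's order, called at B3LYP-D3(BJ)/def2-SVP, comes too close to call at ωB97M-V/def2-TZVP.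

How often such an estimate holds was counted on some computed cases of the class; for further cases it may hold less often.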